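`C[C@:1]1([CH:7]=O)[CH:3]=[CH:8][CH:2]=[C:9]1C=O`

Look at the five-membered ring as drawn. C1 is the one saturated ring carbon, and it carries a methyl group and the formyl group whose carbon is C7. Its neighbour C9 sits on the ring double bond C9-C2 and carries a second formyl group. The reaction is `C[C@:1]1([CH:7]=O)[CH:3]=[CH:8][CH:2]=[C:9]1C=O>>C[C:1]1=[CH:3][CH:8]=[CH:2][C@@:9]1(C=O)[CH:7]=O`. As drawn, from left to right, this step is a [1,5]-sigmatropic shift of an acyl group around a cyclopentadiene ring.

C7-C1 breaks and C7-C9 forms. C9 becomes the saturated carbon with both formyl groups, and C1 keeps its methyl group. C1-C3 rises to a double bond, and C2-C8 does too. C9-C2 and C8-C3 drop to single bonds.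

The forecaster reasoned that C7 would pass over the ring as a flat aldehyde carbon. It thought the carbonyl group could accept electron density from the diene on the way. The forecaster concluded that the path should be accessible. For the balance of the step, the formyl group on C9 would lose its conjugation with the diene at some cost. The methyl group on a double bond was expected to recover part of that. The two formyl groups on one carbon should also repel each other. The forecaster concluded that the product would lie above the reactant.

What follows is electronic energy at ωB97M-V/def2-TZVP on geometries from B3LYP-D3(BJ)/def2-SVP in the gas phase wherever nothing else is named, with each barrier counted from the reactant at its lowest located minimum. The bare climb comes out as a barrier of 16.6 kcal/mol in electronic energy above the reactant at its lowest located minimum at ωB97M-V/def2-TZVP//B3LYP-D3(BJ)/def2-SVP in the gas phase. The blind forecast of 15.0 kcal/mol for the barrier in electronic energy above the reactant at its lowest located minimum at ωB97M-V/def2-TZVP//B3LYP-D3(BJ)/def2-SVP in the gas phase came out 1.6 kcal/mol too low, which counts as a hit.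

Now go through the kinds of energy. Next in line stands a barrier of 15.4 kcal/mol in electronic energy with zero-point energy above the reactant at its lowest located minimum at ωB97M-V/def2-TZVP//B3LYP-D3(BJ)/def2-SVP in the gas phase. The enthalpy count gives a barrier of 15.2 kcal/mol in enthalpy above the reactant at its lowest located minimum at ωB97M-V/def2-TZVP//B3LYP-D3(BJ)/def2-SVP in the gas phase.

The next kind is the one that sets the rate of a step, the full price of reaching the saddle point from the reactant.

The harmonic count comes to a barrier of 16.0 kcal/mol in free energy (harmonic, 1 atm) above the reactant at its lowest located minimum at ωB97M-V/def2-TZVP//B3LYP-D3(BJ)/def2-SVP in the gas phase. Changing the standard state brings a barrier of 16.0 kcal/mol in free energy (harmonic, 1 M) above the reactant at its lowest located minimum at ωB97M-V/def2-TZVP//B3LYP-D3(BJ)/def2-SVP in the gas phase. Going from electronic energy to free energy (harmonic, 1 atm) at B3LYP-D3(BJ)/def2-SVP in the gas phase moves the barrier, counted from the reactant at its lowest located minimum, by 0.6 kcal/mol, which counts as about the same. Treating the low modes after Grimme gives a barrier of 15.8 kcal/mol in free energy (low modes after Grimme, 1 atm) above the reactant at its lowest located minimum at ωB97M-V/def2-TZVP//B3LYP-D3(BJ)/def2-SVP in the gas phase. The standard state changes once more for a barrier of 15.8 kcal/mol in free energy (low modes after Grimme, 1 M) above the reactant at its lowest located minimum at ωB97M-V/def2-TZVP//B3LYP-D3(BJ)/def2-SVP in the gas phase.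

From where does the count start? The path has a starting point of its own, and that zero gives a barrier of 15.7 kcal/mol in electronic energy above the minimum at the reactant end of the path at ωB97M-V/def2-TZVP//B3LYP-D3(BJ)/def2-SVP in the gas phase.

Now for where the step leads. The path ends with a reaction energy of 3.6 kcal/mol in electronic energy between the minima at the two ends of the path at ωB97M-V/def2-TZVP//B3LYP-D3(BJ)/def2-SVP in the gas phase. The geometry method gives a reaction energy of 5.0 kcal/mol in electronic energy between the minima at the two ends of the path at B3LYP-D3(BJ)/def2-SVP in the gas phase. The step shows a reaction energy of 3.6 kcal/mol in electronic energy between the separate, relaxed molecules of the two sides at ωB97M-V/def2-TZVP//B3LYP-D3(BJ)/def2-SVP in the gas phase. The blind forecast of 2.0 kcal/mol for the reaction energy in electronic energy between the separate, relaxed molecules of the two sides at ωB97M-V/def2-TZVP//B3LYP-D3(BJ)/def2-SVP in the gas phase came out 1.6 kcal/mol too low, which counts as a hit.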